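`Cc1ccc(S[C@H]2C[C:6](=[O:1])[C@@H]3OC[C@H]2O3)cc1.[RuH:3]<-1<-2<-3<-4<-56(<-[cH]7[cH]1[c]5(C)[cH]2[cH]4[c]37C(C)C)<-[NH2:4]CC[N]6S(C)(=O)=O`

I start with the organic partner. It is a ketone, with O1 on C6, built into a bicyclic acetal frame, and a tolylthio group sits on that frame. Nothing in the drawing joins O1 to Ru3, and the ketone stands beside the ruthenium hydride: `Cc1ccc(S[C@H]2C[C:6](=[O:1])[C@@H]3OC[C@H]2O3)cc1.[RuH:3]<-1<-2<-3<-4<-56(<-[cH]7[cH]1[c]5(C)[cH]2[cH]4[c]37C(C)C)<-[NH2:4]CC[N]6S(C)(=O)=O>>Cc1ccc(S[C@H]2C[C@H:6]([OH:1])[C@@H]3OC[C@H]2O3)cc1.[Ru:3]1<-2<-3<-4<-5<-6(<-[cH]7[cH]6[c]5(C(C)C)[cH]2[cH]4[c]37C)[N](CC[NH:4]1)S(=O)(C)=O`. I look at the metal next. In the starting complex Ru3 bears cymene and a mesylated ethylenediamine. I find H3 on Ru3 and H4 on N4, the amine nitrogen on the metal. What happens here is the reduction of a carbonyl group by a ruthenium hydride and the amine bound beside it. By the drawing, C6-H3 and O1-H4 form, and Ru3-H3 and N4-H4 break. The origin of geometries and energies is a neural network potential, OrbMol v2. The two drawn molecules make up one complex at the start and at the end.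

The forecaster had the drawing, the kind of step, the method and a note on the starting form, and no number. The forecaster judged the ketone at C6 a good hydride acceptor, held in a rigid acetal frame with electron-withdrawing ring oxygens nearby, and it reasoned that turning C6 from trigonal to tetrahedral relieved some ring strain. It took the arylthio group as remote, acting mainly through weak dispersion contact with the cymene ring. It reasoned that the mesyl group drew electron density from the amide nitrogen, which made H3 somewhat less hydridic, made H4 more acidic and stabilised the unsaturated metal product. It expected a concerted, asynchronous, outer-sphere transfer, with H3 moving first while H4 already held O1 in a strong hydrogen bond, and with the proton following almost without a barrier of its own. It took the starting form to be a hydrogen-bonded complex and judged that the activated ketone and the prearranged ring of atoms kept the climb from that complex low. It reasoned that breaking the hydride and amine bonds cost about what forming the alcohol gained, with the activated ketone and the alcohol's hydrogen bond to the metal fragment tipping the balance slightly downhill. It expected an early to central saddle point, with the hydride still far from C6 and only a little stretched from Ru3.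

Now the calculation. OrbMol v2 was fitted to ωB97M-V/def2-TZVPD, and a small network taught at this level on similar steps corrected its electronic energies. Zero-point energy is left out of the electronic energies, while a hydrogen moves in this step. The measure is gas-phase electronic energy, from the starting form. I get a saddle point 14.6 kcal/mol above the start. The start is one located arrangement of the partners, in one conformer, which need not be the lowest. The guess of 7.0 kcal/mol for the barrier proved 7.6 kcal/mol too low. Counted from the start, the final form is 5.1 kcal/mol higher. The guess of -2.0 kcal/mol for the end minus the start came out 7.1 kcal/mol too low. That leaves a return barrier of 9.5 kcal/mol.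

Where is the hydride? C6-H3 measures 1.19 Å at the saddle, and Ru3-H3 stands at 1.90 Å in the transition structure. On C6-H3 at the saddle the forecaster offered 1.62 Å, which is 0.43 Å too long. The forecast of 1.71 Å for Ru3-H3 at the saddle point ended up 0.19 Å too short. And the proton? O1-H4 comes to 1.31 Å at the transition state, and N4-H4 stands at 1.19 Å in the transition state. The hydride still bridges metal and carbon at the transition state, nearer to carbon, while the proton is on the move. The angle Ru3-H3-C6 is 154° at the transition state, and the angle N4-H4-O1 is 167° at the transition state. O1-C6 is 1.33 Å at the saddle, and Ru3-N4 comes to 2.09 Å in the transition structure. No bond lengths are given for the start and the end, as too few were checked. The path runs through to the alcohol, and it is less sure that no ion pair, with the hydride alone moved, lies on the way behind a saddle point of its own.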